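The forecaster thought of a thermal ene reaction on seeing the two structures. Partner A is `[CH2:8]=[CH:7][CH3:3]`, which bears H3, C3, C7 and C8, and partner B is `C=C[N:5]=[CH2:9]`, which bears N5 and C9. As drawn, H3 moves from C3 to C9 while C8 bonds to N5. C3-H3 breaks, and H3-C9 and C8-N5 form. C3-C7 rises to a double bond, C7-C8 drops to a single bond, and C9-N5 drops to a single bond. The reacting atoms form a ring of six atoms at the transition state.

How high should the climb be? The forecaster reasoned that the hydrogen transfer and the new carbon-nitrogen bond would have to develop with scant charge stabilisation. It mistakenly expected the vinyl group to draw the lone pair of N5 into the conjugated system, which would make N5 a poorer bond partner for C8; in fact that lone pair lies in the plane of the imine, orthogonal to the π system. It judged C9 to be a modestly electrophilic carbon, so the hydrogen transfer should gain little from polarity. The forecaster concluded that the barrier should stand somewhat above that of a plain alkene partner. It inferred a single figure for the barrier from these points.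

What should the transition state look like? The forecaster pictured the migrating hydrogen between C3 and C9. It expected C3-H3 to be stretched and H3-C9 to be longer still. In the forecaster's view the pericyclic character should keep the transition state balanced. It concluded that the transition state would be central.

How high is the barrier in the calculation? Throughout this account, barriers are counted from the separated molecules; unless something else is named they are given in electronic energy, in the gas phase, at ωB97M-V/def2-TZVP//B3LYP-D3(BJ)/def2-SVP. The calculation gives a 29.1 kcal/mol barrier in electronic energy above the separated molecules at B3LYP-D3(BJ)/def2-SVP in the gas phase. Next comes a 38.6 kcal/mol barrier in electronic energy above the separated molecules at ωB97M-V/def2-TZVP//B3LYP-D3(BJ)/def2-SVP in the gas phase. The blind forecast of 38.0 kcal/mol for the barrier in electronic energy above the separated molecules at ωB97M-V/def2-TZVP//B3LYP-D3(BJ)/def2-SVP in the gas phase lies 0.6 kcal/mol under the calculated value and counts as a hit.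

What does it cost to bend the molecules into shape? Each partner has to give up its relaxed geometry on the way to the saddle point. The electronic distortion energy of partner B at B3LYP-D3(BJ)/def2-SVP in the gas phase, 6.3 kcal/mol, is smaller than that of partner A, 21.5 kcal/mol. Beside these stands an electronic interaction energy of 1.4 kcal/mol between the two distorted partners at the transition state at B3LYP-D3(BJ)/def2-SVP in the gas phase. Which pairing of frontier orbitals has the narrower gap? The gap from the HOMO of partner B to the LUMO of partner A at B3LYP-D3(BJ)/def2-SVP, 7.0 eV, is larger than the gap from the HOMO of partner A to the LUMO of partner B at B3LYP-D3(BJ)/def2-SVP, 6.0 eV.

What lengths does the saddle point have? Take the old bond of the migrating hydrogen: the optimised structure has a C3-H3 distance of 1.16 Å at the transition state. The forecast of 1.35 Å for C3-H3 is 0.19 Å longer than the calculated value. For the new bond of that hydrogen, the computed geometry has an H3-C9 distance of 1.95 Å. The forecast of 1.45 Å for H3-C9 is 0.50 Å shorter than the calculated value. The new bond to nitrogen has a C8-N5 distance of 1.66 Å, and the product end of the path has a C8-N5 distance of 1.46 Å at the product end of the path.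

Which atoms carry the motion across the saddle point? The structure has a single imaginary frequency of 352i cm-1. C8-N5 makes up 53% of the stretching of the three forming and breaking bonds in the imaginary mode, and H3-C9 makes up 44% of the stretching of the three forming and breaking bonds in the imaginary mode. C3-H3 makes up 3% of the stretching of the three forming and breaking bonds in the imaginary mode.

How far has each bond come? Here charges are IAO charges and bond orders are Wiberg bond orders in the IAO basis, at B3LYP-D3(BJ)/def2-SVP. The new bond to nitrogen shows a C8-N5 bond order of 0.69 at the transition state, and C8-N5 has made 70% of its change in bond order. For the migrating hydrogen, H3-C9 has made 15% of its change in bond order, and C3-H3 has made 15% of its change in bond order. At the transition state, C8-N5 is further along than H3-C9. The three forming and breaking bonds have made 33% of their change in bond order on average at the transition state. The blind forecast that the transition state would be central does not hold: the transition state is early.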